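A forecaster saw the structures, the bonds that change, the level and the medium of the calculation, and none of its numbers: `[c:8]1(O[C@@H](CCn2cncc2)c2ccccc2)c(cc([cH:6][cH:4]1)F)F.[CH3:5]>>c1cccc(c1)[C@@H](O[C:8]1[C@@H:4]([CH:6]C(=CC=1F)F)[CH3:5])CCn1cncc1`. As drawn, the step is an attack of a small carbon radical at a carbon of a six-membered aromatic ring. In the substrate, the six-membered ring carries two fluorines and an ether oxygen on C8, and C4, a ring carbon bearing hydrogen, lies between C8 and C6. The oxygen links C8 to a carbon that carries a phenyl ring and a two-carbon chain bearing an imidazole ring. The new bond C4-C5 joins the methyl carbon to C4, and the product is drawn with the unpaired electron on C6. C6-C4 and C4-C8 are aromatic ring bonds as drawn in the substrate, and each becomes single in the product.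

The forecaster reasoned that the gain of a sigma bond should outweigh the cost to the ring. It reasoned that the transition state should therefore be early. The forecaster pictured the unpaired electron spread over C6, C8 and the carbon between the two fluorines. The oxygen on C8 was thought to stabilize this radical slightly through a lone pair. The fluorines were thought to act through a mild inductive effect and to change the picture little. The forecaster argued that a small penalty for attack beside the ether group should roughly cancel the help from the oxygen. The barrier was therefore expected to lie close to that of methyl addition to a simple benzene ring. At an early transition state the forming C4-C5 bond should be long, beyond the single-bond length expected in the product.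

The zero is the separate molecules, in gas-phase electronic energy. The origin of both energies and geometries is OrbMol v2, which is a neural network potential. For the addition at C4, the computation gives a 7.1 kcal/mol barrier. The blind forecast of 8.0 kcal/mol for the barrier lies 0.9 kcal/mol over the calculated value. The step has a -20.3 kcal/mol reaction energy between the separate, relaxed molecules of the two sides. One starting conformer stands behind the barrier.

The geometry comes next, beginning with the two ring bonds at C4. The ring holds this carbon with C6-C4 at 1.38 Å at the reactant end of the path and C4-C8 at 1.39 Å at the path's reactant end. Next stand C6-C4 at 1.41 Å at the transition state and C4-C8 at 1.42 Å in the transition state. Then come C6-C4 at 1.50 Å at the product end of the path and C4-C8 at 1.50 Å in the path's last minimum. The new bond remains to be examined. The computed geometries have C4-C5 of length 1.54 Å at the end of the path and C4-C5 at 2.20 Å at the saddle. The forecast of 2.29 Å for C4-C5 is 0.09 Å longer than the calculated value. The potential approximates ωB97M-V in def2-TZVPD. The energy of the separated reactants was raised by four tenths of a kcal/mol, a shift fitted to DFT on similar steps.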